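I start at the reactant end of the path, with every bond as drawn. The step in front of me is `C/[N:8]=[CH:9]/[N-:2][N+:4]#[C:5]C1CCC1>>C[n:8]1[cH:9][n:2][n:4][c:5]1C1CCC1`. As drawn, from left to right, this step is a ring closure of an N-imidoyl nitrile imine to a 4H-1,2,4-triazole.

I read the reactant atom by atom. A methyl group sits on N8. N8 is double-bonded to C9. C9 carries one hydrogen and a single bond to N2. N2 bears the negative charge. N4 bears the positive charge, is bonded to N2 and is triple-bonded to C5. C5 carries the cyclobutyl ring. That makes an open chain of five atoms, with N8 at one end and C5 at the other.

Now the right side. The product holds a five-membered ring. Its members are N8, C9, N2, N4 and C5. So one bond forms, and I name it: C5-N8. Nothing breaks as drawn. I also note three bonds of the chain. C5-N4 is drawn triple on the left, C9-N8 double and N2-C9 single. On the right all three stand in the ring. The methyl group stays on N8, the hydrogen on C9 and the cyclobutyl ring on C5.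

Before I go on, I fix my terms. Throughout, energies are given in electronic energy at B3LYP-D3(BJ)/def2-SVP in the gas phase and a barrier is counted from the minimum at the reactant end of the path, unless something else is named. Also, by bond order is meant the Wiberg bond order in the IAO basis.

Where does the transition state lie? The transition state is reached at 16% of the stretch of the path in which the bonds change. How far has the forming bond come at the transition state? At the transition state the forming bond stands at 11% of its change in bond order; under 40% counts as early and over 60% as late, so it is early; the per cent of the stretch measures something else, the place on the way. Next I look at C5-N8 itself. At 16% of the stretch of the path in which the bonds change, the electronic energy at B3LYP-D3(BJ)/def2-SVP in the gas phase is 5.9 kcal/mol above the minimum at the reactant end of the path, with C5-N8 at 2.47 Å (bond order 0.19).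

How high is the barrier? I write down a 5.9 kcal/mol barrier in electronic energy above the minimum at the reactant end of the path at B3LYP-D3(BJ)/def2-SVP in the gas phase, and beside it a 4.5 kcal/mol barrier in electronic energy above the minimum at the reactant end of the path at ωB97M-V/def2-TZVP//B3LYP-D3(BJ)/def2-SVP in the gas phase. The path has a single stage. I commit to that and move on.

Now I stay with C5-N8 and go on along the path. At 74% of the stretch of the path in which the bonds change, the electronic energy at B3LYP-D3(BJ)/def2-SVP in the gas phase is 15.2 kcal/mol below the minimum at the reactant end of the path, with C5-N8 at 1.74 Å (bond order 0.88). The point at 74% of that stretch is not the path's end: its energy stands 39.1 kcal/mol above the minimum at the product end of the path. For the whole step I record a reaction energy that comes to -54.3 kcal/mol in electronic energy between the minima at the two ends of the path at B3LYP-D3(BJ)/def2-SVP in the gas phase.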